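`C[CH:7]([CH3:3])[S@@:2](C)=[N:5]C(=O)c1ccccc1`

The bonds to make and break are H3-N5, H3-C3 and C7-S2, and they are read off this drawing: `C[CH:7]([CH3:3])[S@@:2](C)=[N:5]C(=O)c1ccccc1>>C[CH:7]=[CH2:3].C[S:2][NH:5]C(=O)c1ccccc1`. As drawn, from left to right, this step is a syn elimination of a sulfilimine over five centres, the nitrogen taking the beta hydrogen, giving an alkene and a sulfenamide.

The left side is one molecule, the sulfilimine `C[CH:7]([CH3:3])[S@@:2](C)=[N:5]C(=O)c1ccccc1`. Its sulfur, S2, holds a methyl group, an isopropyl group through C7, and N5 through a double bond. N5 carries a benzoyl group. C7 is the carbon of the isopropyl group that bears sulfur; C3 is one of its two methyl carbons, and H3 is one of the three hydrogens on C3.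

The right side has two molecules: the alkene `[CH2:3]=[CH:7]C`, which is propene, and the sulfenamide `C[S:2][NH:5]C(=O)c1ccccc1`. New on the product side is H3-N5. Gone are H3-C3 and C7-S2. In the drawing, C3-C7 rises to a double bond, with C3 as the methylene end of propene and C7 as the alkene carbon that bears the methyl group. Between sulfur and nitrogen the drawing has a double bond on the left and a single bond on the right. The sulfur is drawn as a stereocentre in the sulfilimine and as none in the sulfenamide.

Each reaction energy is the difference between the separate, relaxed molecules of the two sides: what the product side has, less what the reactant side has; the geometries, the harmonic frequencies and the energies all come from one level, B3LYP-D3(BJ)/def2-SVP in the gas phase; in this class one molecule becomes two; free energies are for ideal gases at 298.15 K, each species at 1 atm; the entropy term of a correction is minus that temperature times the change of entropy, so a loss of entropy gives it a plus sign. The correction of this step is -14.5 kcal/mol: its reaction energy is 1.2 kcal/mol in electronic energy and -13.3 kcal/mol in free energy. One molecule ends as two, so vibration has turned into free motion: the entropy term alone comes to -12.8 kcal/mol; the rest of the correction, -1.7 kcal/mol, is zero-point energy and thermal enthalpy. Over 8,900 computed steps of every class in which one molecule becomes two (up to 27 non-hydrogen atoms), the median correction is -15.2 kcal/mol, four in five from -17.1 kcal/mol to -13.4 kcal/mol; a step of an unknown class can go by the rule by the count of molecules: take 15.2 kcal/mol off its electronic reaction energy, with a margin of 1.9 kcal/mol. The margin is too narrow for some kinds of splitting, though, which take off about 18 kcal/mol. Taken by itself, this class has 95 counted steps with a median correction of -13.7 kcal/mol, and -15.0 kcal/mol to -13.3 kcal/mol holds four in five; the step told here stands inside that range. To estimate the reaction energy in free energy of a further step of this class, take 13.7 kcal/mol off its electronic reaction energy and allow a margin of 1.3 kcal/mol, which is that range's greatest distance from the median and holds at least four in five of the counted corrections; the margins told here describe the correction's spread, not the reaction energy's accuracy. The rule by the count of molecules, worked on this step, gives -14.0 kcal/mol where the calculation has -13.3 kcal/mol: 0.7 kcal/mol apart, inside that rule's margin of 1.9 kcal/mol. With the class's median instead, 1.2 kcal/mol less 13.7 kcal/mol makes -12.5 kcal/mol, 0.8 kcal/mol away from the computed -13.3 kcal/mol, inside the class's margin of 1.3 kcal/mol; of the two the rule by the count of molecules lands nearer.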